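In `[H]/N=[C:9]1/C[C:6](N)=[N:5][O:8]1>>[H]/N=[C:9]1/C[C:6]2(N)[N:5]1[O:8]2`, C9-N5 forms, C6-O8 forms and C9-O8 breaks. A carbon-nitrogen bond forms, a carbon-oxygen bond forms, a carbon-oxygen bond breaks and a carbon-nitrogen double bond becomes a single bond: this step and the other members of its class, steps that start from one molecule, taken from a public data set and computed anew, share this pattern of bonds. The sorting looks at the changing bonds and at which of them share an atom, at nothing beyond in the molecule; the members hold up to 9 non-hydrogen atoms. The reactant `[H]/N=[C:9]1/C[C:6](N)=[N:5][O:8]1` is a five-membered ring of O8, N5, C6, a methylene carbon and C9. Within that ring, O8 links C9 to N5. C9 stands between O8 and the methylene carbon and carries an exocyclic imine group whose nitrogen bears one hydrogen. C6 carries an amino group and is joined to N5 by the ring's double bond. That bond, C6-N5, drops to a single bond in this step. At the saddle point, the reacting atoms C9, N5, C6 and O8 form a ring of four atoms. The product `[H]/N=[C:9]1/C[C:6]2(N)[O:8][N:5]12` has two new rings that share C6-N5: a three-membered ring of C6, N5 and O8, and a four-membered ring of C6, N5, C9 and the methylene carbon. C6 now bears the amino group, O8, N5 and the methylene carbon. N5 bears C6, C9 and O8 through single bonds, O8 bears N5 and C6, and C9 bears N5, the methylene carbon and the imine group. Barriers from the minimum at the reactant end of the path, in electronic energy, in the gas phase, on geometries optimised at B3LYP-D3(BJ)/def2-SVP. This step's barrier reads 92.0 kcal/mol at M06-2X/def2-TZVP and 90.0 kcal/mol at ωB97M-V/def2-TZVP, a move by -2.0 kcal/mol. The class's own record, 74 steps computed alike: a median move of -2.6 kcal/mol, eight of ten from -3.7 kcal/mol to -1.8 kcal/mol: this step lies inside that span. For a next step of this class computed alike, add the class's median to its barrier at M06-2X/def2-TZVP and allow 1.1 kcal/mol either way for the barrier at ωB97M-V/def2-TZVP: eight of ten or more of the counted steps lay inside. With nothing added this step's barriers at M06-2X/def2-TZVP and at ωB97M-V/def2-TZVP lie 2.0 kcal/mol apart; the class's median added gives a sum of 89.4 kcal/mol, 0.6 kcal/mol away: within the allowance. The 74 steps counted include this step.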